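`C[C:6](=[O:9])[N:1](c1ccoc1)[Si:3](C)(C)C`

Si3-O9 has to be made and Si3-N1 has to be broken in `C[C:6](=[O:9])[N:1](c1ccoc1)[Si:3](C)(C)C>>C/[C:6]([O:9][Si:3](C)(C)C)=[N:1]\c1ccoc1`. The step drawn here, read from left to right, is a 1,3-shift of a silyl group from nitrogen to oxygen.

Notes for later, starting with the reactant. It is a tertiary amide: N1 carries three groups and no hydrogen. Those three are the acetyl group through C6, the furan ring, and the trimethylsilyl group through Si3. C6 holds a methyl group, a double bond to O9 and a single bond to N1. O9 has no other partner in the reactant. Si3 holds three methyl groups, and its fourth bond is the one to N1. Those three methyl groups stay on Si3 through the step, and the methyl group on C6 stays where it is too.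

The furan ring has five members, four carbons and one oxygen. It is bonded to N1 through a ring carbon that is one atom removed from the ring oxygen. That ring oxygen is a different atom from O9 and carries no label. No bond of the ring changes in the step as drawn.

Reactant and product are isomers: one molecule on each side, nothing added and nothing lost, and every atom is drawn without a formal charge. Beyond the two silicon bonds, N1-C6 rises to a double bond and C6-O9 drops to a single bond. The product is a silyl imidate, with the trimethylsilyl group now on O9 and N1 bearing the furan ring and the double bond to C6.

Gas phase, electronic energies, barriers from the reactant at its lowest located minimum; the geometries come from B3LYP-D3(BJ)/def2-SVP. 17.4 kcal/mol at M06-2X/def2-TZVP, 16.5 kcal/mol at ωB97M-V/def2-TZVP: this step's barrier moves by -0.9 kcal/mol between the two. Its class, 92 steps computed alike, has a median of -1.3 kcal/mol for that change, with eight of ten from -1.7 kcal/mol to -0.8 kcal/mol: this step lies inside that span. What to allow for on a next step of this class computed alike: 0.5 kcal/mol around the barrier at M06-2X/def2-TZVP with the class's median added, as in eight of ten or more of these steps. On this step itself 17.4 kcal/mol with the median added gives 16.1 kcal/mol, 0.4 kcal/mol from the 16.5 kcal/mol at ωB97M-V/def2-TZVP: within that allowance; without the median added the miss is 0.9 kcal/mol; this step is one of the 92 steps counted.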